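Which bonds have to be made and broken between the labelled atoms of `C[C:2]#[N+:9][C-:8](C1CCCC1)[CH:3]=[CH2:4]>>C[C:2]1=[N:9][C:8](C2CCCC2)=[CH:3][CH2:4]1`, and how does the barrier of this step stand among the steps of its class?

The step drawn here, read from left to right, is a 1,5-electrocyclisation of a C-vinyl nitrile ylide.

The one bond that has to be made is C2-C4, and the drawn structures show no bond that has to be broken outright. C3-C4 drops to a single bond and C8-C3 rises to a double bond, while C8-N9 is drawn as a single bond on both sides. The reactant `[CH2:4]=[CH:3][C-:8]([N+:9]#[C:2]C)C1CCCC1` is an open chain of five reacting atoms, running C2, N9, C8, C3, C4. Its formal charges stand on neighbouring atoms: N9 carries the positive charge and C8 the negative one. C2 is the carbon of the triple bond to nitrogen, and it bears a methyl group. C8 bears the cyclopentyl group and is also joined to the vinyl group, whose inner carbon C3 bears one hydrogen and whose methylene end C4 bears two. C2 and C4 are the two ends of the chain, and the new bond joins them. The product `C[C:2]1=[N:9][C:8](C2CCCC2)=[CH:3][CH2:4]1` carries no formal charges. New in it is the five-membered ring of C2, N9, C8, C3 and C4, closed by C2-C4. The triple bond at C2 has become a double bond to N9, and C2 now bears the methyl group and the ring bond to the methylene carbon C4. The cyclopentyl group stands on C8, which now carries the double bond to C3.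

Gas phase, electronic energies, barriers from the reactant at its lowest located minimum; the geometries come from B3LYP-D3(BJ)/def2-SVP.

Between B3LYP-D3(BJ)/def2-SVP and B3LYP-D3(BJ)/def2-TZVP this step's barrier moves by -0.7 kcal/mol: from 11.5 kcal/mol to 10.8 kcal/mol.

Eight of ten of the 39 steps of its class computed alike show a move between -1.1 kcal/mol and -0.5 kcal/mol, with a median of -0.7 kcal/mol: this step lies inside that span.

In eight of ten or more of these steps the class's median, added to the barrier at B3LYP-D3(BJ)/def2-SVP, gave the barrier at B3LYP-D3(BJ)/def2-TZVP to within 0.4 kcal/mol: on a next step of the class computed alike allow for that much.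

On this step itself 11.5 kcal/mol with the median added gives 10.8 kcal/mol, 0.0 kcal/mol from the 10.8 kcal/mol at B3LYP-D3(BJ)/def2-TZVP: within that allowance; with nothing added the two barriers lie 0.7 kcal/mol apart; this step is one of the 39 steps counted.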